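Look at what sits around the reacting atoms in `c1c([c:6](c(cc1)[N+]([O-])=O)[O-:3])NC(=O)Nc1ccccc1.C[CH2:4][Br:2]>>c1cc([c:6]([O:3][CH2:4]C)c(c1)[N+](=O)[O-])NC(=O)Nc1ccccc1.[Br-:2]`. O3 carries the negative charge and is bonded to the ring carbon C6. What flanks C6? On one side stands a ring carbon with a nitro group, on the other a ring carbon with the nitrogen of the phenylurea chain. C4 is a methylene carbon that bears a methyl group and Br2. As drawn, O3-C4 forms and C4-Br2 breaks.

As drawn, the step is a halide displacement at carbon by an aryloxide.

Now two questions are open. How high is the barrier of this step? And how many numbers can you honestly quote for that one saddle point?

A neural network potential named OrbMol v2 supplied energies and geometries. You need the setting: gas-phase electronic energy, with barriers counted from the separated molecules, except where stated. The computation shows a 6.2 kcal/mol barrier, in electronic energy, above the isolated molecules. The path started from a single initial conformer.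

What changes when you leave bare electronic energy behind? Here you go straight to free energy with a special handling of soft vibrations. The treatment of low modes after Grimme gives each vibration an entropy between that of a harmonic oscillator and that of a free rotor, closer to the rotor the softer the vibration, while zero-point energy and enthalpy stay harmonic. The barrier measured from the isolated molecules goes up by 14.3 kcal/mol once free energy (1 atm, 298 K, Grimme's treatment of low modes) takes the place of electronic energy. The step now stands at a 20.5 kcal/mol barrier, in free energy, above the separate molecules.

And from where do you count? You have two partners, and they can stand apart or sit together as a bound pair. The electronic barrier is 10.5 kcal/mol higher from the complex of both partners than from the separate molecules. The same saddle point carries a 16.7 kcal/mol barrier, in electronic energy, above the complex of the two partners. What about free energy on this count? The computed value is a 17.8 kcal/mol barrier, in free energy, above the partners' complex. The potential approximates ωB97M-V/def2-TZVPD.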